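Let us begin with what the two paths have in common, and put it on the board. Both start from the same pair of molecules, the nitrone `C/[N+:2]([O-:3])=[CH:5]/c1ccc(Cl)cc1` and the alkyne `C[C:4]#[C:7]C(F)(F)F`. In the nitrone, N2 stands between O3 and C5. N2 also carries a methyl group, and C5 carries a hydrogen and the para-chlorophenyl ring. In the alkyne, C4 carries a methyl group and C7 carries the trifluoromethyl group.

On both paths, O3 and C5 each take one alkyne carbon as a new partner, and two bonds form. C5-N2 drops to a single bond, and the triple bond C4-C7 ends as the double bond of the new ring. That ring has five members: N2, O3, C5 and the two alkyne carbons. So far we cannot tell the paths apart.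

The fork lies in which alkyne carbon goes to which end of the nitrone. Here is path 1: `C/[N+:2]([O-:3])=[CH:5]/c1ccc(Cl)cc1.C[C:4]#[C:7]C(F)(F)F>>C[N:2]1[O:3][C:7](C(F)(F)F)=[C:4](C)[C@@H:5]1c1ccc(Cl)cc1`. C5-C4 forms and O3-C7 forms, and the product is `C[C:4]1=[C:7](C(F)(F)F)[O:3][N:2](C)[C@H:5]1c1ccc(Cl)cc1`, with O3 on the carbon that carries the trifluoromethyl group. Now path 2: `C/[N+:2]([O-:3])=[CH:5]/c1ccc(Cl)cc1.C[C:4]#[C:7]C(F)(F)F>>C[N:2]1[O:3][C:4](C)=[C:7](C(F)(F)F)[C@H:5]1c1ccc(Cl)cc1`. This time C5-C7 forms and O3-C4 forms, and the product is `C[C:4]1=[C:7](C(F)(F)F)[C@@H:5](c2ccc(Cl)cc2)[N:2](C)[O:3]1`, with O3 on the carbon that carries the methyl group. The atoms are the same on both sides of the fork, and only the connections differ.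

That leaves us several open questions. How high is each transition state? Which of the two paths comes out ahead in the calculation, and by how much? How do the two new bonds stand against each other at the saddle point? And where do the two transition states differ?

We follow each path up to its transition state, where the reacting atoms form a ring of five atoms on both sides of the fork. To say how far the bonds have come, we need a yardstick: the bond orders are of Wiberg's kind, in the IAO basis and the charges are IAO charges, at B3LYP-D3(BJ)/def2-SVP. With that in hand, the transition state is early in both paths.

Now for the heights. Unless the sentence names something else, read every energy as electronic energy at ωB97M-V/def2-TZVP on geometries from B3LYP-D3(BJ)/def2-SVP in the gas phase and every barrier as measured from the separated molecules. Placing the two transition states on that common footing, from path 2 to path 1 the barrier in electronic energy above the separated molecules at ωB97M-V/def2-TZVP//B3LYP-D3(BJ)/def2-SVP in the gas phase goes up by 3.4 kcal/mol, from 10.0 kcal/mol to 13.4 kcal/mol. That settles our second question: path 2 is favoured over path 1, of the paths computed.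

We can also look at the far end of each path, at the two five-membered rings. There, the reaction energy in electronic energy between the separate, relaxed molecules of the two sides at ωB97M-V/def2-TZVP//B3LYP-D3(BJ)/def2-SVP in the gas phase on path 1, -46.3 kcal/mol, is higher than that on path 2, -53.1 kcal/mol.

Back to the saddle points, and to the two new bonds on path 2. The calculation finds that O3-C4 and C5-C7 are about equally far along at the transition state of path 2. Setting the paths beside each other, the two paths are about the same in the mean share of their change in bond order that the two forming bonds have made, the charge on C5 and the synchronicity, all at the transition state.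

So where do they differ? We can look at the charges, starting with O3, the atom that meets a different alkyne carbon on each path. Here, the charge on O3 at the transition state of path 2, -0.43 e, is more negative than that at the transition state of path 1, -0.40 e. Staying with path 2, the alkyne carbons show a charge of -0.20 e on C7 at the transition state of path 2 and a charge of 0.09 e on C4. Turning to path 1, the same two carbons show a charge of -0.04 e on C4 at the transition state of path 1 and a charge of -0.07 e on C7.

One last look at the barriers, this time with the method that supplied the geometries: the barrier in electronic energy above the separated molecules at B3LYP-D3(BJ)/def2-SVP in the gas phase on path 1, 9.3 kcal/mol, is higher than that on path 2, 5.8 kcal/mol.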